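In `[H]/N=[CH:3]/[CH:9]=[CH:2]/N>>N=[C:3]=[CH:9][CH2:2]N`, the bond to make is C2-H3 and the bond to break is C3-H3. What changes in this step is this: a carbon-hydrogen bond forms, a carbon-hydrogen bond breaks, a carbon-carbon single bond becomes a double bond and a carbon-carbon double bond becomes a single bond; the class of this step holds steps that start from one molecule, taken from a public data set and computed anew, that share one pattern of such changes with it. Membership goes by the changing bonds and by which of them share an atom, not by what else the molecule bears; the largest member has 8 non-hydrogen atoms.

The reactant is an open chain of three carbons with a nitrogen at each end. C3 is the carbon of an imine: it carries a double bond to a nitrogen that bears one hydrogen, it carries H3, and it is joined by a single bond to C9. C9 bears one hydrogen and a double bond to C2. C2 bears one hydrogen and an amino group, whose nitrogen has two hydrogens. The molecule holds three carbons, two nitrogens and no ring, and the drawing places no charge on any atom. H3 starts on the imine carbon at one end of the carbon chain and has to reach C2 at the other, and C9 stands between these two carbons. At the saddle point the reacting atoms C3, C9, C2 and H3 form a ring of four atoms. C3-C9 rises to a double bond and C2-C9 drops to a single bond. The product has C3 between two double bonds, one to nitrogen and one to C9, with no hydrogen on it, and C2 as a methylene carbon bearing the former H3 and the amino group.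

In this class one molecule passes through the saddle point; its barriers here are measured from the minimum at the reactant end of the path, at B3LYP-D3(BJ)/def2-SVP, on that level's own geometries and harmonic frequencies, the gas ideal at 1 atm, 298.15 K. A Gibbs free energy of activation adds to the electronic barrier the changes in zero-point energy, thermal enthalpy and, times minus the temperature, entropy. This step's barrier goes from 68.5 kcal/mol in electronic energy to 64.6 kcal/mol in free energy: by -3.9 kcal/mol. The class is counted over 194 steps: their median correction is -3.8 kcal/mol, and four in five of them fall between -4.5 kcal/mol and -2.9 kcal/mol; the step told here lies inside that range. An estimate for a further step of the class: its electronic barrier with 3.8 kcal/mol taken off, give or take 0.9 kcal/mol; at least four counted steps in five bear that out. Here: 68.5 kcal/mol less 3.8 kcal/mol leaves 64.7 kcal/mol, against 64.6 kcal/mol computed: 0.1 kcal/mol apart, inside the margin.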